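Methyl, trifluoroacetyl and nitro groups sit on or next to the reacting atoms of `C/[N:7]=[N+:9](\C)[N-:4]C(=O)C(F)(F)F.C[C:6]([N+](=O)[O-])=[CH2:3]>>C[N:7]1[N:9](C)[N:4](C(=O)C(F)(F)F)[CH2:3][C@@:6]1(C)[N+](=O)[O-]`. As drawn, from left to right, this step is a 1,3-dipolar cycloaddition of an azimine to an alkene. The azimine `C/[N:7]=[N+:9](\C)[N-:4]C(=O)C(F)(F)F` is an open chain of three nitrogen atoms. Its end atom N7 carries a methyl group and is joined by a double bond to the middle atom N9, which carries another methyl group and the formal positive charge. A single bond joins N9 to the other end atom, N4, which carries the formal negative charge and the trifluoroacetyl group, attached through its carbonyl carbon. The alkene `[CH2:3]=[C:6](C)[N+](=O)[O-]` has a double bond between the methylene carbon C3, with its two hydrogens, and C6, which carries a methyl group and the nitro group, attached through the nitro nitrogen. The product side holds one molecule, `C[N:9]1[N:4](C(=O)C(F)(F)F)[CH2:3][C@@:6](C)([N+](=O)[O-])[N:7]1C`. N7-C6 forms, joining the azimine end with the methyl group to the alkene carbon with the nitro group. N4-C3 forms, joining the azimine end with the trifluoroacetyl group to the methylene carbon. The product contains a five-membered ring of three nitrogen atoms and two carbon atoms. N7-N9 drops to a single bond, and C6-C3 drops to a single bond. N9 and N4 carry no formal charge in the product. C6 there bears four different substituents, namely N7, C3, the methyl group and the nitro group, and it is drawn as a stereocentre of one configuration. The geometries come from B3LYP-D3(BJ)/def2-SVP and stay the same at both levels; the energies are electronic, in the gas phase; a reaction energy is the difference between the separate, relaxed molecules of the two sides. From B3LYP-D3(BJ)/def2-SVP to B3LYP-D3(BJ)/def2-TZVP this step's reaction energy goes from -43.0 kcal/mol to -31.6 kcal/mol; that is a shift of +11.4 kcal/mol. In this class, with 232 steps counted, the median shift is +10.0 kcal/mol, with eight of ten between +8.5 kcal/mol and +11.5 kcal/mol; this step is among those counted and lies inside that span. With a further step of this class in hand, the reaction energy at B3LYP-D3(BJ)/def2-TZVP is estimated as the one at B3LYP-D3(BJ)/def2-SVP plus 10.0 kcal/mol; 1.5 kcal/mol is the margin (how far that span reaches from its median); it is the shift's spread that the margin measures: how near either level comes to the true value is another matter. For this step the rule yields -43.0 kcal/mol plus 10.0 kcal/mol, that is -33.0 kcal/mol; the value computed at B3LYP-D3(BJ)/def2-TZVP is -31.6 kcal/mol, a gap of 1.4 kcal/mol, inside the margin. On the same geometries the more reliable ωB97M-V/def2-TZVP gives this step a reaction energy of -43.3 kcal/mol.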